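How high is the barrier of this step, and which number do I quote for it?

Start with the groups on the reacting atoms in `C/[N+:4]([CH2-:6])=[CH:7]\[C:5](C)=O.C1COC([C:9]#[CH:2])O1>>C[N:4]1[CH2:6][CH:2]=[C:9](C2OCCO2)[C@H:7]1[C:5](C)=O`. C7 bears an acetyl group and is double-bonded to N4, the formally positive nitrogen. N4 also bears a methyl group and the formally negative methylene end C6. In the alkyne, C2 is the terminal carbon with its one hydrogen, and C9 carries the cyclic acetal. Two bonds form, C7-C9 and C6-C2. The product holds a five-membered ring with one nitrogen in it.

The step drawn here, read from left to right, is a 1,3-dipolar cycloaddition of an azomethine ylide to an alkyne.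

From the structures alone, the forecaster reasoned that the acetyl group would pull electron density from the ylide and stabilise it, which would raise the barrier. It thought the acetal on C9 would leave the alkyne unactivated. It expected some contact between the acetyl group and the acetal at the transition state, along with some loss of conjugation at C7. The forecaster concluded that the climb from the complex would be clearly positive. For the reaction energy, the forecaster reasoned that two pi bonds would turn into two strong carbon-carbon sigma bonds. It expected a stable internal alkene and relief of the ylide's charge separation to add to that. It expected a strongly exothermic step, with the acetyl group's stabilisation of the ylide offsetting part of the gain.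

Before the first number, a convention: unless the sentence names something else, read every energy as electronic energy at ωB97M-V/def2-TZVP on geometries from B3LYP-D3(BJ)/def2-SVP in the gas phase and every barrier as measured from the complex of the two partners. The climb comes to a barrier of 7.9 kcal/mol at ωB97M-V/def2-TZVP//B3LYP-D3(BJ)/def2-SVP in the gas phase, in electronic energy, above the complex of the two partners.

The blind forecast of 13.0 kcal/mol for the barrier in electronic energy above the complex of the two partners at ωB97M-V/def2-TZVP//B3LYP-D3(BJ)/def2-SVP in the gas phase lies 5.1 kcal/mol over the calculated value.

The same saddle point carries several other numbers, so let us take them in turn, changing the kind of energy alone. The first stop is a barrier of 8.2 kcal/mol at ωB97M-V/def2-TZVP//B3LYP-D3(BJ)/def2-SVP in the gas phase, in electronic energy with zero-point energy, above the complex of the two partners. After that stands a barrier of 7.3 kcal/mol at ωB97M-V/def2-TZVP//B3LYP-D3(BJ)/def2-SVP in the gas phase, in enthalpy, above the complex of the two partners. Then comes a barrier of 10.8 kcal/mol at ωB97M-V/def2-TZVP//B3LYP-D3(BJ)/def2-SVP in the gas phase, in free energy (harmonic, 1 atm), above the complex of the two partners. The other standard state gives a barrier of 10.8 kcal/mol at ωB97M-V/def2-TZVP//B3LYP-D3(BJ)/def2-SVP in the gas phase, in free energy (harmonic, 1 M), above the complex of the two partners.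

The treatment of low modes after Grimme gives each vibration an entropy between that of a harmonic oscillator and that of a free rotor, nearer the rotor the softer the vibration, while zero-point energy and enthalpy stay harmonic. That treatment gives a barrier of 9.6 kcal/mol at ωB97M-V/def2-TZVP//B3LYP-D3(BJ)/def2-SVP in the gas phase, in free energy (low modes after Grimme, 1 atm), above the complex of the two partners. At the other standard state the step has a barrier of 9.6 kcal/mol at ωB97M-V/def2-TZVP//B3LYP-D3(BJ)/def2-SVP in the gas phase, in free energy (low modes after Grimme, 1 M), above the complex of the two partners.

Now hold the structures and change the method. Keeping the structures of the saddle point and of the minima on both sides as B3LYP-D3(BJ)/def2-SVP gave them, the barrier in electronic energy above the complex of the two partners in the gas phase is 6.4 kcal/mol at B3LYP-D3(BJ)/def2-SVP, 7.4 kcal/mol at M06-2X/6-311+G(d,p), 8.2 kcal/mol at M06-2X/def2-TZVP and 7.9 kcal/mol at ωB97M-V/def2-TZVP. Set against the starting level, from B3LYP-D3(BJ)/def2-SVP to M06-2X/6-311+G(d,p)//B3LYP-D3(BJ)/def2-SVP the barrier, counted from the complex of the two partners, moves by 1.0 kcal/mol: the two values count as about the same; both barriers are in electronic energy in the gas phase. In turn, from B3LYP-D3(BJ)/def2-SVP to M06-2X/def2-TZVP//B3LYP-D3(BJ)/def2-SVP the barrier, counted from the complex of the two partners, rises by 1.8 kcal/mol; both barriers are in electronic energy in the gas phase.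

Solvent comes last: at B3LYP-D3(BJ)/def2-SVP, in electronic energy, a conductor-like polarizable continuum model of acetonitrile in place of the gas phase raises the barrier, counted from the complex of the two partners, by 1.6 kcal/mol. With the other model of the same solvent, at B3LYP-D3(BJ)/def2-SVP, in electronic energy, the SMD (solvation model based on density) continuum model of acetonitrile in place of the gas phase raises the barrier, counted from the complex of the two partners, by 1.1 kcal/mol. For the second solvent, at B3LYP-D3(BJ)/def2-SVP, in electronic energy, a conductor-like polarizable continuum model of toluene in place of the gas phase moves the barrier, counted from the complex of the two partners, by 0.7 kcal/mol: the two values count as about the same. With its other model, at B3LYP-D3(BJ)/def2-SVP, in electronic energy, the SMD (solvation model based on density) continuum model of toluene in place of the gas phase moves the barrier, counted from the complex of the two partners, by 0.2 kcal/mol: the two values count as about the same.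

Where does the step lead? The calculation reaches a -70.5 kcal/mol reaction energy at ωB97M-V/def2-TZVP//B3LYP-D3(BJ)/def2-SVP in the gas phase, in electronic energy, between the minima at the two ends of the path. The geometry's own level reports a -64.9 kcal/mol reaction energy at B3LYP-D3(BJ)/def2-SVP in the gas phase, in electronic energy, between the minima at the two ends of the path.

The blind forecast of -52.0 kcal/mol for the reaction energy in electronic energy between the minima at the two ends of the path at ωB97M-V/def2-TZVP//B3LYP-D3(BJ)/def2-SVP in the gas phase lies 18.5 kcal/mol over the calculated value.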